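How high is the barrier on each way that the diene `C=C/C=C/C` can add to the aldehyde `CCCC=O`?

Start with the drawing, this time with labels on the reacting atoms: `C/[CH:5]=[CH:7]/[CH:8]=[CH2:4]` and `CCC[CH:1]=[O:2]`. In the diene, C5 carries the methyl group and is double-bonded to C7. C7 is joined by a single bond to C8, and C8 is double-bonded to C4, a methylene end with no substituent. In the aldehyde, C1 carries the propyl group and a hydrogen, and it is double-bonded to O2. The two ends of the diene carry different groups, and so do the two ends of the carbonyl, so there are two ways to join them.

One way joins C5 to C1 and C4 to O2, the ortho orientation: `C/[CH:5]=[CH:7]/[CH:8]=[CH2:4].CCC[CH:1]=[O:2]>>CCC[C@H:1]1[C@@H:5](C)[CH:7]=[CH:8][CH2:4][O:2]1`. The other joins C4 to C1 and C5 to O2, the meta orientation: `C/[CH:5]=[CH:7]/[CH:8]=[CH2:4].CCC[CH:1]=[O:2]>>CCC[C@@H:1]1[CH2:4][CH:8]=[CH:7][C@@H:5](C)[O:2]1`. Either way, C1-O2 drops to a single bond, C5-C7 and C8-C4 drop to single bonds, and C7-C8 rises to a double bond. Each orientation then comes under two names, endo and exo, with the same bonds forming. The endo ortho path ends at `CCC[C@@H]1OCC=C[C@@H]1C` and the exo ortho path at `CCC[C@@H]1OCC=C[C@H]1C`. The exo meta path ends at `CCC[C@@H]1CC=C[C@@H](C)O1` and the endo meta path at `CCC[C@H]1CC=C[C@@H](C)O1`. At the transition state the reacting atoms form a ring of six atoms on all four paths.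

Now try reasoning from the structures alone, as a forecaster did. The forecaster reasoned that the electrophilic C1 should seek the more electron-rich end of the diene. It reasoned that the methyl group on C5 would push electron density toward C4. The forecaster expected that C4 would be the better nucleophilic end and that O2 would be the weaker partner. It argued that the ortho paths would force the methyl-bearing C5 onto the propyl-bearing C1 in a poorer match. The forecaster expected that both meta paths would lie below both ortho paths. It reasoned that the propyl group would have no unsaturated group to interact with the diene. Among the meta paths the forecaster judged that exo should lie slightly below endo. Among the ortho paths the forecaster judged that endo should lie below exo, with the propyl and methyl groups pushed into each other at the forming C5-C1 bond in the exo arrangement. The forecaster expected that the exo ortho path would be the highest of all.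

Energies are given in electronic energy at ωB97M-V/def2-TZVP//B3LYP-D3(BJ)/def2-SVP in the gas phase and a barrier is counted from the separated molecules, unless something else is named. The blind forecast that the barriers would rise in the order the exo meta path, the endo meta path, the endo ortho path and the exo ortho path holds as far as the calculation tells them apart: in rising order of the barrier in electronic energy above the separated molecules at ωB97M-V/def2-TZVP//B3LYP-D3(BJ)/def2-SVP in the gas phase: the endo meta path, 23.8 kcal/mol, and the exo meta path, 24.8 kcal/mol, about the same; the endo ortho path, 27.5 kcal/mol; the exo ortho path, 29.4 kcal/mol.

Look at the two meta paths together. The barrier in electronic energy above the separated molecules at ωB97M-V/def2-TZVP//B3LYP-D3(BJ)/def2-SVP in the gas phase of the endo meta path and that of the exo meta path lie 1.0 kcal/mol apart, which counts as about the same. The endo meta path and the exo meta path lie too close to name a winner. Now set the endo meta path beside each ortho path in turn. The barrier in electronic energy above the separated molecules at ωB97M-V/def2-TZVP//B3LYP-D3(BJ)/def2-SVP in the gas phase of the endo meta path lies 3.7 kcal/mol below that of the endo ortho path. The barrier in electronic energy above the separated molecules at ωB97M-V/def2-TZVP//B3LYP-D3(BJ)/def2-SVP in the gas phase of the endo meta path lies 5.6 kcal/mol below that of the exo ortho path.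

What do these transition states look like? Bond orders are Wiberg bond orders in the IAO basis, at B3LYP-D3(BJ)/def2-SVP. The transition state is central in all four paths. Take the paths one at a time, in the same order as the products above. On the endo ortho path, C5-C1 has covered 47% of the way to its product bond order at the transition state of the endo ortho path, and C4-O2 has covered 39% of the way to its product bond order. That saddle point shows a synchronicity of 0.91 at the transition state of the endo ortho path. On the exo ortho path, C5-C1 has covered 44% of the way to its product bond order at the transition state of the exo ortho path, and C4-O2 has covered 41% of the way to its product bond order. Here the calculation has a synchronicity of 0.96 at the transition state of the exo ortho path. On the exo meta path, C4-C1 has covered 48% of the way to its product bond order at the transition state of the exo meta path, and C5-O2 has covered 33% of the way to its product bond order. This structure has a synchronicity of 0.82 at the transition state of the exo meta path. On the endo meta path, C4-C1 has covered 49% of the way to its product bond order at the transition state of the endo meta path, and C5-O2 has covered 34% of the way to its product bond order. C4-C1 is further along than C5-O2 at the transition state of the endo meta path. The same structure shows a synchronicity of 0.82 at the transition state of the endo meta path.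

Now the reaction energies. The endo ortho path comes to a reaction energy of -24.8 kcal/mol in electronic energy between the separate, relaxed molecules of the two sides at ωB97M-V/def2-TZVP//B3LYP-D3(BJ)/def2-SVP in the gas phase on the endo ortho path. The exo ortho path comes to a reaction energy of -25.0 kcal/mol in electronic energy between the separate, relaxed molecules of the two sides at ωB97M-V/def2-TZVP//B3LYP-D3(BJ)/def2-SVP in the gas phase on the exo ortho path. The exo meta path has a reaction energy of -27.0 kcal/mol in electronic energy between the separate, relaxed molecules of the two sides at ωB97M-V/def2-TZVP//B3LYP-D3(BJ)/def2-SVP in the gas phase on the exo meta path. The endo meta path has a reaction energy of -28.0 kcal/mol in electronic energy between the separate, relaxed molecules of the two sides at ωB97M-V/def2-TZVP//B3LYP-D3(BJ)/def2-SVP in the gas phase on the endo meta path.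

Does the reaction energy go along with the barrier here?

Among the four paths, in every pair that differs in both, the lower barrier in electronic energy above the separated molecules at ωB97M-V/def2-TZVP//B3LYP-D3(BJ)/def2-SVP in the gas phase goes with the lower reaction energy between the separate, relaxed molecules of the two sides; in one further pair the barrier differs though the reaction energy does not.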